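Which bonds change in this step, and which groups sit at its reacting atoms? In the reaction `C[S@:3](=O)[O:5][CH2:8][C:4](C1OCCO1)=[CH2:7]>>C[S@@:3](=O)([CH2:7][C:4](C1OCCO1)=[CH2:8])=[O:5]`, the left side shows S3 as a stereocentre bearing a methyl group, a doubly bonded oxygen and O5, and O5 is joined by a single bond to the methylene carbon C8. The step drawn here, read from left to right, is a [2,3] rearrangement of an allyl sulfinate to an allyl sulfone. C8 is bonded to C4, which carries a dioxolane ring through the ring carbon between its two oxygens. C4 also holds a double bond to C7, a terminal methylene carbon. The new bond C7-S3 forms at that methylene end, and C8-O5 breaks. O5-S3 rises to a double bond, C4-C8 rises to a double bond, and C7-C4 drops to a single bond. In the product, S3 is a sulfone sulfur with two doubly bonded oxygens, the methyl group and C7, and C8 is the terminal methylene carbon of the new alkene. At the saddle point, S3, O5, C8, C4 and C7 form a ring of five atoms. The geometries are those optimised in the gas phase, and a solvent model enters by single-point energies on them; barriers are told in electronic energy, at B3LYP-D3(BJ)/def2-SVP; a barrier is counted from the reactant at its lowest located minimum. From a conductor-like polarizable continuum model of acetonitrile to the SMD (solvation model based on density) continuum model of acetonitrile this step's barrier goes from 31.3 kcal/mol to 32.1 kcal/mol: a change of +0.8 kcal/mol. With 96 steps of this class counted, the shifts centre on a median of +0.5 kcal/mol, with eight of ten inside +0.3 kcal/mol to +0.9 kcal/mol; this step, itself counted, lies within that span. When a further step of the class is taken up, the class's rule gives that step's barrier in the SMD model of acetonitrile as the one in the conductor-like model of acetonitrile plus 0.5 kcal/mol; the margin that goes with the estimate is 0.4 kcal/mol (so far does the span reach from its median); what the margin covers is the shift's spread among the counted steps, not a model's error; more than half of the median shift is margin here (0.4 kcal/mol of 0.5 kcal/mol): the direction carries to a further step, the size much less so. For the step at hand, 31.3 kcal/mol plus 0.5 kcal/mol gives 31.8 kcal/mol; in the SMD model of acetonitrile the calculation finds 32.1 kcal/mol; the two lie 0.3 kcal/mol apart, inside the margin; with nothing added the gap would be 0.8 kcal/mol.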